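The methoxy member: `Fc1ccc([C:1]#[N+:5][O-:9])cc1.CO[C:3]#[CH:6]>>CO[c:3]1[o:9][n:5][c:1](-c2ccc(F)cc2)[cH:6]1`. The trifluoromethyl member: `Fc1ccc([C:1]#[N+:5][O-:9])cc1.FC(F)(F)[C:3]#[CH:6]>>Fc1ccc(-[c:1]2[n:5][o:9][c:3](C(F)(F)F)[cH:6]2)cc1`.

Taken from left to right as drawn, each of the two reactions is a 1,3-dipolar cycloaddition of a nitrile oxide to an alkyne.

Same in both: the left-hand side holds the fluorophenyl nitrile oxide, with C1 triple-bonded to N5, a positive charge on N5, a negative charge on O9, and the fluorophenyl ring on C1. Beside it stands a terminal alkyne, C3 triple-bonded to C6, with a hydrogen on C6. The right-hand side is one molecule in each case, with a ring of five atoms running C1, N5, O9, C3, C6, and the formal charges are gone. New on the right: C1-C6 forms and O9-C3 forms, the same two bonds in the methoxy member and the trifluoromethyl member. As for what is gone, no atom pair comes apart outright. The triple bonds between C1 and N5 and between C3 and C6 are gone as triple bonds, and each pair stays linked by a ring bond.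

Now the one change between the members. The methoxy member carries a methoxy group on C3, attached through its oxygen; the trifluoromethyl member carries a trifluoromethyl group on C3, attached through its carbon. That group stands on C3 on both sides of the arrow: on the left on an alkyne carbon, on the right on the ring carbon bonded to O9 and C6. So it sits directly on an atom whose bonds change.

Reactants and products keep the structures optimised at B3LYP-D3(BJ)/def2-SVP, where their harmonic frequencies are computed as well; which member has the lower, that is the more negative, reaction energy is said only for differences above 1.0 kcal/mol; a reaction energy is, for both members, the difference between the separate, relaxed molecules of the two sides, left-hand side subtracted from right-hand side; neither the level nor the medium changes: each number is a reaction energy at B3LYP-D3(BJ)/def2-SVP in the gas phase; in the free energies the temperature is 298.15 K and each molecule is an ideal gas at 1 atm; where two molecules become one, the free motion of two is traded for vibration in one, and the entropy so lost puts the reaction energy in free energy above the electronic one.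

The reaction energies in electronic energy are -90.8 kcal/mol (the methoxy member) and -83.4 kcal/mol (the trifluoromethyl member); the methoxy member's reaction energy is the lower of the two, by 7.4 kcal/mol.

Taken in free energy, the reaction energy is -73.2 kcal/mol in the methoxy member's case and -66.7 kcal/mol in the trifluoromethyl member's: a difference of 6.5 kcal/mol, and the methoxy member lies lower.

Subtracting the methoxy member's reaction energy from the trifluoromethyl member's gives the energy of a formal exchange: the trifluoromethyl member's reaction forwards, the methoxy member's backwards.

As the kind of energy changes, the methoxy member's reaction energy shifts by +17.6 kcal/mol, the trifluoromethyl member's by +16.7 kcal/mol; with its sign, the difference is +7.4 kcal/mol before and +6.5 kcal/mol after the change, 0.9 kcal/mol apart.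

In this class, where 245 pairs of 172 reactions are counted, by size, reaction energies shift by 17.8 kcal/mol in the median and differences change by 0.7 kcal/mol; eight in ten differences change by no more than 1.3 kcal/mol; 156 pairs can be ranked in electronic energy, and in free energy the ranking is unchanged in 143, reversed in none and lost, as too close, in 13; this pair is one of the pairs counted for the class.

On a further pair from this class, no correction is applied: the difference in electronic energy is taken over in free energy, and eight times out of ten that misses by 1.3 kcal/mol or less; in 143 of the 156 ranked pairs the lower member stays the same; a difference changes by 0.7 kcal/mol in the median, a reaction energy on its own shifts by 17.8 kcal/mol: at least twice as much; whether the harmonic treatment is right in itself, these counts do not say.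

In this pair the difference changes by 0.9 kcal/mol, within the rule's 1.3 kcal/mol; the methoxy member stays the lower member, in electronic energy and in free energy.

How often such an estimate holds was counted on some computed cases of the class; for further cases it may hold less often.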